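Let us begin with what is on the board. One reaction is `C[C:8]#[N+:6][CH2-:7].Fc1ccc([C:9]#[CH:2])cc1>>C[C:8]1=[N:6][CH2:7][CH:2]=[C:9]1c1ccc(F)cc1`, and the other is `C[C:8]#[N+:6][CH2-:7].CC[C:9]#[CH:2]>>CC[C:9]1=[CH:2][CH2:7][N:6]=[C:8]1C`. Both start from the same three-atom partner, `[CH2-:7][N+:6]#[C:8]C`, in which a methyl group sits on C8, N6 stands in the middle and C7 is a methylene end. The alkyne carries a hydrogen on C2 and the varied group on C9: a 4-fluorophenyl group in one member, an ethyl group in the other. In both, two bonds form, C8-C9 and C7-C2. Each product holds a five-membered ring. We have changed one thing, and it sits directly on C9, an atom that gains a bond.

What should that change do? The forecaster reasoned that the three-atom partner was strongly electron-rich and that the barrier would depend mainly on how low the alkyne's empty orbital lay. It expected the 4-fluorophenyl group to conjugate with the triple bond, to lower that orbital and to spread the charge gathering on C9. The fluorine should add a further inductive pull. The forecaster thought the ethyl group would do the opposite and make the alkyne a poorer partner. It concluded that the aryl alkyne would have the lower barrier. The forecaster guessed a size for the gap as well.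

Unless something else is named, an energy here is an electronic energy at ωB97M-V/def2-TZVP on geometries from B3LYP-D3(BJ)/def2-SVP in the gas phase and a barrier is counted from the separated molecules. The blind forecast that the 4-fluorophenyl member would have the lower barrier holds: the barrier in electronic energy above the separated molecules at ωB97M-V/def2-TZVP//B3LYP-D3(BJ)/def2-SVP in the gas phase for the 4-fluorophenyl member, 7.4 kcal/mol, is lower than that for the ethyl member, 8.8 kcal/mol. On the size of the gap, the blind forecast of 3.0 kcal/mol for the gap by which the 4-fluorophenyl member would lie below the other, both barriers taken in electronic energy above the separated molecules at ωB97M-V/def2-TZVP//B3LYP-D3(BJ)/def2-SVP in the gas phase, came out 1.6 kcal/mol too large, which counts as a hit. With the 4-fluorophenyl group on C9 in place of the ethyl group, the barrier in electronic energy above the separated molecules at ωB97M-V/def2-TZVP//B3LYP-D3(BJ)/def2-SVP in the gas phase of the 4-fluorophenyl member lies 1.4 kcal/mol below that of the ethyl member.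

Now we go to the two transition states and take the bonds one at a time. The varied group stands on C9, and C9 is the atom that bonds to C8. The bond to ask about next is C8-C9. In the optimised structures, C8-C9 at the transition state of the 4-fluorophenyl member, 2.49 Å, is longer than that bond at the transition state of the ethyl member, 2.45 Å. Then comes C7-C2, at the other end of the alkyne, and with it the progress of both new bonds. For progress along a bond we need a measure: the bond orders are of Wiberg's kind, in the IAO basis, at B3LYP-D3(BJ)/def2-SVP. The two members are about the same in the C7-C2 distance and the mean share of their change in bond order that the two forming bonds have made, all at the transition state.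

Within each member we compare the two forming bonds. C8-C9 at the transition state of the 4-fluorophenyl member, 2.49 Å, and C7-C2, 2.48 Å, are about the same. C7-C2 at the transition state of the ethyl member, 2.50 Å, is longer than C8-C9, 2.45 Å, and C7-C2 and C8-C9 are about equally far along at the transition state of the ethyl member.

How evenly do the two new bonds grow? The synchronicity at the transition state of the 4-fluorophenyl member, 0.84, is smaller than that at the transition state of the ethyl member, 0.96. And where do these saddle points sit on the path? The transition state is early in both members.

Where does the step end? The calculation has it that the reaction energy in electronic energy between the separate, relaxed molecules of the two sides at ωB97M-V/def2-TZVP//B3LYP-D3(BJ)/def2-SVP in the gas phase for the ethyl member, -96.4 kcal/mol, and that for the 4-fluorophenyl member, -95.9 kcal/mol, are about the same. We close on the two barriers once more, as computed: the barrier in electronic energy above the separated molecules at B3LYP-D3(BJ)/def2-SVP in the gas phase for the 4-fluorophenyl member, 4.5 kcal/mol, is lower than that for the ethyl member, 6.4 kcal/mol.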